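`Fc1ccccc1[C:2]#[N+:3][S-:6].c1coc([CH:1]=[CH2:7])n1>>Fc1ccccc1[C:2]1=[N:3][S:6][CH2:7][C@H:1]1c1ncco1`

`CCC[C:2]#[N+:3][S-:6].c1coc([CH:1]=[CH2:7])n1>>CCC[C:2]1=[N:3][S:6][CH2:7][C@H:1]1c1ncco1`

One class holds both reactions shown: taken from left to right as drawn, either one is a 1,3-dipolar cycloaddition of a nitrile sulfide to an alkene.

One group on C2 is the single change between the two drawings: the 2-fluorophenyl member has a benzene ring there carrying fluorine, the propyl member a three-carbon chain. On the left-hand side of each reaction stand two separate molecules. One is the nitrile sulfide: C2 is triple-bonded to N3, N3 bears a positive formal charge, and S6, bonded to N3, bears a negative one. The other, identical in both members, is an oxazole ring with a vinyl group on the ring carbon between oxygen and nitrogen; C1 is the alkene carbon bonded to that ring and C7 is the methylene end. On the right-hand side stands one molecule with a new five-membered ring, made of C2, N3, S6, C7 and C1, and both formal charges are gone. The right-hand side has two bonds that the left-hand side lacks: C2-C1 forms and S6-C7 forms. C2-N3, triple on the left, is a double bond on the right, and C1-C7 drops to a single bond. No pair of atoms loses its connection altogether. The changed group is bonded directly to C2 on both sides, and C2 is an atom whose bonds change. In the 2-fluorophenyl member the fluorine stands on the ring carbon next to the one bonded to C2; the propyl member is attached to C2 through the end carbon of its chain.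

Structures are not part of the comparison: reactants and products are those optimised at B3LYP-D3(BJ)/def2-SVP for both levels; lower means further towards the negative; at 1.0 kcal/mol or less apart, two reaction energies are too close to call; the reaction energies compared are electronic ones, for the gas phase; either member's reaction energy is a difference between the separate, relaxed molecules of the two sides: right-hand side less left-hand side.

At B3LYP-D3(BJ)/def2-SVP the 2-fluorophenyl member shows a reaction energy of -40.2 kcal/mol, the propyl member one of -40.4 kcal/mol; neither is named as the lower, since 0.2 kcal/mol is too close to call.

Taken at B3LYP-D3(BJ)/def2-TZVP, the reaction energy is -35.6 kcal/mol in the 2-fluorophenyl member's case and -36.7 kcal/mol in the propyl member's: a difference of 1.1 kcal/mol, and the propyl member lies lower.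

Run the propyl member's reaction forwards and the 2-fluorophenyl member's backwards, on paper: the energy of that exchange is the propyl member's reaction energy less the 2-fluorophenyl member's.

The 2-fluorophenyl member's reaction energy shifts by +4.6 kcal/mol between B3LYP-D3(BJ)/def2-SVP and B3LYP-D3(BJ)/def2-TZVP; the propyl member's shifts by +3.7 kcal/mol: the difference goes from -0.2 kcal/mol to -1.1 kcal/mol, a change of 0.9 kcal/mol.

In this class, where 1,131 pairs of 621 reactions are counted, 0.5 kcal/mol is the median size of a difference's change, 3.6 kcal/mol that of a reaction energy's shift; in eight pairs out of ten the change is 1.1 kcal/mol or less; 879 pairs can be ranked at B3LYP-D3(BJ)/def2-SVP, and at B3LYP-D3(BJ)/def2-TZVP the ranking is unchanged in 820, reversed in none and lost, as too close, in 59; this pair is one of the pairs counted for the class.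

For one more pair from the class, take the difference as it stands at B3LYP-D3(BJ)/def2-SVP and use that value at B3LYP-D3(BJ)/def2-TZVP: eight pairs out of ten stay within 1.1 kcal/mol; in 820 of the 879 ranked pairs the lower member stays the same; a difference changes by 0.5 kcal/mol in the median, a reaction energy on its own shifts by 3.6 kcal/mol: at least twice as much; the accuracy of either level is not what these counts test.

This pair's own difference changes by 0.9 kcal/mol between the two settings, within the rule's 1.1 kcal/mol; and a ranking is possible at B3LYP-D3(BJ)/def2-TZVP (the propyl member lower) but not at B3LYP-D3(BJ)/def2-SVP.

How often such an estimate holds was counted on some computed cases of the class; for further cases it may hold less often.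

B3LYP-D3(BJ)/def2-TZVP puts the reaction energies too high: on the same geometries ωB97M-V/def2-TZVP gives -49.0 kcal/mol for the 2-fluorophenyl member and -48.2 kcal/mol for the propyl member. By those values the two reaction energies are too close to rank.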